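In `C[C@@H:6]1[CH:5]=[C:8](c2ccc(Br)cc2)[CH2:7][C:2]1=[O:4]>>C/[CH:6]=[CH:5]/[C:8](c1ccc(Br)cc1)=[CH2:7].[C-:2]#[O+:4]`, the bonds that have to break are C6-C2 and C7-C2, and none has to form. As drawn, from left to right, this step is a cheletropic loss of carbon monoxide from a cyclic ketone to a diene. The reactant is a five-membered ring ketone, and its ring runs C2, C6, C5, C8, C7 and back to C2. C2 is the carbonyl carbon, double-bonded to O4 and flanked by C6 and C7. C6 carries a methyl group and one hydrogen and is drawn as a stereocentre. C7 is a ring methylene. C5 bears one hydrogen and is double-bonded to C8, and C8 carries a para-bromophenyl group. Once C6-C2 and C7-C2 have broken, C2 and O4 stand apart as carbon monoxide, with a triple bond between them, a formal negative charge on C2 and a formal positive charge on O4. The other product is an open-chain diene whose chain runs C6, C5, C8, C7. C6-C5 rises to a double bond, drawn trans, with the methyl group on C6. C5-C8 drops to a single bond. C8-C7 rises to a double bond, and C7 is the methylene end. The zero of every barrier is the reactant at its lowest located minimum; all barriers rest on electronic energies from B3LYP-D3(BJ)/def2-SVP; a solvent model enters by single points alone, on the geometries optimised in the gas phase. This step's barrier is 52.9 kcal/mol in the gas phase and 54.1 kcal/mol in a conductor-like polarizable continuum model of toluene; that makes a shift of +1.2 kcal/mol. Looking at all 453 counted steps of this class, the same change of medium shifts the barrier by +1.1 kcal/mol in the median, and by +0.6 kcal/mol to +1.4 kcal/mol in eight of ten; this step is one of the counted; it lies within that span. Turning to a further step of this class, the estimate of the barrier in the conductor-like model of toluene is the value in the gas phase plus 1.1 kcal/mol; the margin on that is 0.5 kcal/mol, the span's greatest distance from the median; no error of a continuum model is in that margin, only the spread of the shift. On the present step 52.9 kcal/mol plus 1.1 kcal/mol comes out at 54.0 kcal/mol; the calculation in the conductor-like model of toluene gives 54.1 kcal/mol, so that 0.1 kcal/mol lies between the two, inside the margin; the barrier in the gas phase, left as it is, lies 1.2 kcal/mol from the value computed in the conductor-like model of toluene.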